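The forecaster could see the drawn structures, the list of bonds that change, the level and the medium; it could see no energy, no length and no bond order from the calculation. The reaction is `COC/[CH:9]=[CH:8]/[CH:4]=[CH2:6].O=C1OC(=O)[CH:1]=[CH:3]1>>COC[C@@H:9]1[CH:8]=[CH:4][CH2:6][C@H:3]2C(=O)OC(=O)[C@@H:1]12`. For the naming that follows, partner A is `[CH2:6]=[CH:4]/[CH:8]=[CH:9]/COC`, which bears C4, C6, C8 and C9, and partner B is `O=C1[CH:3]=[CH:1]C(=O)O1`, which bears C1 and C3. In partner A the four labelled carbons form a chain, C6 at the unsubstituted methylene end and C9 at the end that carries the methoxymethyl group. In partner B the carbons C1 and C3 are joined by a double bond inside a five-membered ring, each next to a carbonyl group. Two bonds form, C6-C3 and C9-C1. C4-C8 rises to a double bond, while C6-C4, C8-C9 and C3-C1 each drop to a single bond. The reacting atoms form a ring of six atoms at the transition state, and the approach treated is the exo one.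

The forecaster reasoned that the two carbonyl groups pull electron density out of C1 and C3. It thought that the four-carbon chain carries somewhat more electron density, so that the pairing should be a favourable one. The forecaster argued that two molecules becoming one costs translational and rotational freedom, and that this loss should push the barrier in free energy above the electronic one. For the geometry, the forecaster expected the two forming bonds to differ. It reasoned that C9 bears the substituent, so C9-C1 should be the longer contact and C6-C3 the shorter one. The forecaster judged the substituent to be only weakly donating, so the difference in length was expected to stay small. The forecaster assumed a strong release of energy, so the saddle point should come while the two molecules are still well apart compared with the final bond lengths.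

The geometry comes first. At the unsubstituted end, the optimised saddle point has C6-C3 at 2.23 Å at the transition state, and the same contact ends as C6-C3 at 1.55 Å at the product end of the path. On this length, the blind forecast of 2.19 Å for C6-C3 at the transition state was 0.04 Å too short, which counts as a hit. At the substituted end the structure shows C9-C1 at 2.32 Å. The forecast of 2.31 Å for C9-C1 was 0.01 Å too short, which counts as a hit.

How far have the bonds come at that geometry? For the quantities used here, charges are IAO charges and bond orders are Wiberg bond orders in the IAO basis, at B3LYP-D3(BJ)/def2-SVP. The two new contacts carry a C6-C3 bond order of 0.35 at the transition state and a C9-C1 bond order of 0.30. Within the six-atom ring the calculation finds a C4-C8 bond order of 1.38, beside a C3-C1 bond order of 1.43. Expressed as progress, on average the two forming bonds stand at 33% of their change in bond order. Regarding the position of the saddle point along the path, the blind forecast that the transition state would be early holds: the saddle point is early. Charge moves between the two molecules as well: partner A has given up 0.20 e of charge at the transition state.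

The energies remain. As to convention, the level is ωB97M-V/def2-TZVP//B3LYP-D3(BJ)/def2-SVP in the gas phase and the energies are given in free energy (harmonic, 1 atm), unless something else is named; a barrier is counted from the separated molecules. The product side lies at a -28.3 kcal/mol reaction energy in free energy (harmonic, 1 atm) between the separate, relaxed molecules of the two sides at ωB97M-V/def2-TZVP//B3LYP-D3(BJ)/def2-SVP in the gas phase. The climb to the saddle point is a barrier in free energy (harmonic, 1 atm) above the separated molecules at ωB97M-V/def2-TZVP//B3LYP-D3(BJ)/def2-SVP in the gas phase that comes to 26.7 kcal/mol. For that height, the blind forecast of 27.0 kcal/mol for the barrier in free energy (harmonic, 1 atm) above the separated molecules at ωB97M-V/def2-TZVP//B3LYP-D3(BJ)/def2-SVP in the gas phase was 0.3 kcal/mol too high, which counts as a hit.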